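What a forecaster could see of this step were the structures, the bonds that change, the level of theory, the medium and the question asked; what it could not see was any number of the calculation. The step as drawn is `c1ccc(S/[CH:9]=[CH:3]/[CH:4]=[CH2:1])cc1.FC(F)[CH:7]=[O:2]>>FC(F)[C@H:7]1[CH2:1][CH:4]=[CH:3][C@H:9](Sc2ccccc2)[O:2]1`. As drawn, from left to right, this step is a hetero-Diels-Alder reaction of a diene with a heterodienophile. Partner A is `[CH2:1]=[CH:4]/[CH:3]=[CH:9]/Sc1ccccc1`, which bears C1, C3, C4 and C9, and partner B is `[O:2]=[CH:7]C(F)F`, which bears O2 and C7.

The chain of partner A runs C9, C3, C4, C1, with one double bond between C9 and C3 and another between C4 and C1. The phenylthio group stands on C9, and C1 is a bare methylene end. In partner B, C7 carries the difluoromethyl group and one hydrogen and is double-bonded to O2. Each end of the chain meets one end of that carbonyl group: C1 meets C7, and C9 meets O2. Two bonds form in this step, C1-C7 and C9-O2. C1-C4 and C3-C9 each drop to a single bond, C4-C3 rises to a double bond, and C7-O2 drops to a single bond. The product carries a six-membered ring with one oxygen atom and one double bond. Read around that ring, O2 is joined to C7 and C9, C7 to C1, C1 to C4, C4 to C3 and C3 to C9.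

The forecaster reasoned that the sulfur lone pair would push electron density through the diene and make C1 the most nucleophilic carbon. The forecaster assumed that the two fluorines would make C7 an unusually electrophilic carbonyl carbon. First contact should fall between C1 and C7. C9 should then develop positive character that sulfur would stabilize, and the negatively charged oxygen would swing in only later to close onto it. The forecaster inferred that the forming C1-C7 bond would be short at the saddle point, and that the forming C9-O2 bond would be long. A saddle point with only one bond of real covalent character should come early on the path. The forecaster argued that both partners would be strongly activated in complementary directions, and it expected that pairing to lower the barrier.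

The optimised saddle point is the exo one, its reacting atoms forming a ring of six atoms, and it shows a single imaginary frequency of 479i cm-1. How wide are the two forming contacts there? The carbon-carbon contact appears in the computed structure as C1-C7 at 1.97 Å at the transition state. The forecast of 2.05 Å for C1-C7 came out 0.08 Å too long, which counts as a hit. At the other end of the chain, the same structure has C9-O2 at 2.26 Å. The forecast of 2.55 Å for C9-O2 came out 0.29 Å too long. In the motion across the saddle point, of the stretching of the two forming bonds in the imaginary mode, C1-C7 makes up 86%.

The bond orders are of Wiberg's kind, in the IAO basis and the charges are IAO charges, at B3LYP-D3(BJ)/def2-SVP. How far have the bonds come at the saddle point? The two forming bonds show a bond order of 0.50 for C1-C7 at the transition state and a bond order of 0.21 for C9-O2. The chain of partner A shows a bond order of 1.38 for C1-C4, a bond order of 1.44 for C3-C9 and a bond order of 1.43 for C4-C3, and the carbonyl group shows a bond order of 1.45 for C7-O2. C1-C7 has covered 49% of the way to its product bond order, and C9-O2 has covered 21% of the way to its product bond order. The two forming bonds have made 35% of their change in bond order on average. The blind forecast that the transition state would be early holds: the saddle point is early. Along the path C9-O2 lags behind C1-C7, and the path runs in one stage.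

Which way does charge move between the partners? The separate molecules offer the HOMO of partner A at -5.6 eV at B3LYP-D3(BJ)/def2-SVP and the LUMO of partner B at -1.9 eV at B3LYP-D3(BJ)/def2-SVP. The gap from the HOMO of partner B to the LUMO of partner A at B3LYP-D3(BJ)/def2-SVP, 6.9 eV, is larger than the gap from the HOMO of partner A to the LUMO of partner B at B3LYP-D3(BJ)/def2-SVP, 3.7 eV. At the saddle point, partner A has given up 0.32 e of charge at the transition state. The reacting oxygen opens the path with a charge of -0.35 e on O2 at the reactant end of the path and passes the saddle point with a charge of -0.50 e on O2 at the transition state.

Energies come next. Unless the sentence names something else, read every energy as electronic energy at PBE0-D3(BJ)/def2-SVP on geometries from B3LYP-D3(BJ)/def2-SVP in the gas phase and every barrier as measured from the separated molecules. The two new ring bonds end as C1-C7 at 1.53 Å at the product end of the path and C9-O2 at 1.40 Å. Between the two sides of the step lies a reaction energy of -42.7 kcal/mol in electronic energy between the separate, relaxed molecules of the two sides at PBE0-D3(BJ)/def2-SVP//B3LYP-D3(BJ)/def2-SVP in the gas phase.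

What does the climb to the saddle point take? Each partner has to be reshaped, and the electronic distortion energy of partner A at B3LYP-D3(BJ)/def2-SVP in the gas phase, 21.9 kcal/mol, is larger than that of partner B, 16.6 kcal/mol. Set against that cost stands an electronic interaction energy of -31.5 kcal/mol between the two distorted partners at the transition state at B3LYP-D3(BJ)/def2-SVP in the gas phase. The 21.9 kcal/mol of electronic energy to distort partner A, the 16.6 kcal/mol of electronic energy to distort partner B and the electronic interaction energy of -31.5 kcal/mol between them add up to the barrier of 7.0 kcal/mol in electronic energy above the separated molecules at B3LYP-D3(BJ)/def2-SVP in the gas phase. The climb itself comes out as a barrier of 5.3 kcal/mol in electronic energy above the separated molecules at PBE0-D3(BJ)/def2-SVP//B3LYP-D3(BJ)/def2-SVP in the gas phase. The blind forecast of 17.0 kcal/mol for the barrier in electronic energy above the separated molecules at PBE0-D3(BJ)/def2-SVP//B3LYP-D3(BJ)/def2-SVP in the gas phase came out 11.7 kcal/mol too high. With the geometries unchanged, a better level, ωB97M-V/def2-TZVP, gives this step a barrier of 14.6 kcal/mol and a reaction energy of -33.9 kcal/mol.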